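A: What can I read off the two sides of this step, and how far is its reaction energy corrected?

B: Start with the groups at the reacting atoms, as the drawing has them: `CC(C)C[C:1]#[C:7][C@H:8](C)[O:6][S:4]C>>CC(C)C[C:1]([S@:4](C)=[O:6])=[C:7]=[CH:8]C`. As drawn, from left to right, this step is a [2,3]-sigmatropic rearrangement of a propargylic sulfenate to an allenyl sulfoxide.

On the left stands one open-chain molecule. An isobutyl group sits on C1, one end of the carbon-carbon triple bond C1-C7. Next to the other end stands C8, which carries a methyl group and a hydrogen as well as O6. O6 is bonded to S4, and S4 carries a methyl group. On the right stands a single molecule again, an allene whose end carbons are C1 and C8, with the sulfoxide sulfur S4 on C1. The drawn stereocentre sits at C8 on the left and at S4 on the right.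

C1-S4 is the new bond on the product side. C8-O6 is gone. C7-C8 rises to a double bond, and O6-S4 rises to a double bond as well. C1-C7 is drawn triple on the left and double on the right. At the transition state the reacting atoms C1, C7, C8, O6 and S4 form a ring of five atoms.

The geometries, the harmonic frequencies and the energies all come from one level, B3LYP-D3(BJ)/def2-SVP in the gas phase; both reaction energies are differences between the reactant and the product, each at its lowest located minimum, product side less reactant side; throughout this class one molecule becomes another. A correction of -0.8 kcal/mol leads from this step's reaction energy of 7.1 kcal/mol in electronic energy to 6.3 kcal/mol with zero-point energy. Every vibration keeps some energy even at absolute zero, its zero-point energy, and the correction is the change of that energy; no molecule is gained or lost here, so the correction reflects stiffer or softer vibrations, not more or fewer of them. Across all classes, over 17,607 computed steps in which one molecule becomes another (none larger than 26 non-hydrogen atoms), 0.0 kcal/mol is the median correction, and from -0.9 kcal/mol to +1.9 kcal/mol lie four in five; where no class is known, the rule by the count of molecules adds nothing to the electronic reaction energy; keep a margin of 1.9 kcal/mol. Taken by itself, this class has 138 counted steps with a median correction of -1.0 kcal/mol, and -1.2 kcal/mol to -0.3 kcal/mol holds four in five; the step told here stands inside that range. For a further step of the class: take 1.0 kcal/mol off its electronic reaction energy to obtain the one with zero-point energy; margin 0.7 kcal/mol, that range's farthest reach from its median, which covers at least four in five of the counted steps; such a margin covers the correction alone and says nothing of how accurate either reaction energy is; a class whose margin is over half of its median (0.7 kcal/mol on 1.0 kcal/mol) settles the correction's sign in four cases of five and leaves its size between -1.2 kcal/mol and -0.3 kcal/mol: the sign carries over, the amount does not. On this step the rule by the count of molecules adds nothing: 7.1 kcal/mol against 6.3 kcal/mol computed, 0.8 kcal/mol apart, inside the count's margin of 1.9 kcal/mol. By the class's rule the estimate is 7.1 kcal/mol less 1.0 kcal/mol, or 6.1 kcal/mol: a gap of 0.2 kcal/mol to the computed 6.3 kcal/mol, inside that rule's margin of 0.7 kcal/mol; the nearer estimate is the class's. By experiment this kind of rearrangement runs downhill, even where a calculation makes it uphill: in solution, propargylic sulfenates as a rule turn wholly into the allenyl sulfoxides.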